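What does this step cost? Take the drawing first: `[RhH2+:3]<-1<-2(<-[CH:1](c3c(C4CCCC4)nn(c(c3N)=O)C)=[CH2:4]2)(<-[OH]C)<-[P:6](C(C)C)(C(C)C)CC[P:5]1(C(C)C)C(C)C>>[RhH+:3]<-1([C@H:1]([CH3:4])c2c(nn(C)c(=O)c2N)C2CCCC2)(<-[OH]C)<-[P:6](CC[P:5]1(C(C)C)C(C)C)(C(C)C)C(C)C`

Begin at the cyclopentyl ring and walk along the six-membered ring beside it, past its adjacent ring nitrogens, the methyl on nitrogen, the carbonyl and the amino group. The next stop is the vinyl group C1-C4, whose carbons both reach Rh3. Arrows mark ligand atoms that lend electrons to the metal, and arrows from neighbouring carbons stand together for one side-on hold. The ligands of Rh3 at the start include bis(diisopropylphosphino)ethane and methanol. On the metal itself, H3 sits beside a second hydride. The change drawn is an insertion of an alkene into one rhodium-hydrogen bond of a cationic dihydride. At the start the alkene is already lined up with the bond from Rh3 to H3. The neural network potential OrbMol v2 gave the coordinates and energies. The system is a cation with one charge, computed without a counterion. This is a single step of the cycle, from a complex treated as formed. Forms with the ligands rearranged were not computed.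

The forecaster had seen the drawing, the kind of step and a note on the starting form, and no number. It took the cationic metal to be electron-poor and its hydrogen to be hydridic, and reasoned that an aligned alkene needed little reorganisation. It sent H3 to the terminal carbon C4 to make a methyl group, leaving the metal on C1, where the electron-poor ring supported the metal-carbon bond. It allowed that C1 was a hindered secondary centre and that twisting the ring cost some strain, which it judged enough to raise the barrier a little but not greatly. It counted the exchange of a metal-hydrogen bond and an alkene pi bond for two sigma bonds as favourable, with unsaturation and crowding trimming the gain, even though an agostic contact from the new methyl group could partly fill the open site. It placed the saddle point early to moderate, with the metal-hydrogen bond only somewhat stretched.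

Now for the calculation. OrbMol v2 was fitted to ωB97M-V/def2-TZVPD, and a small network taught at that level on like steps corrected its electronic energies. Zero-point energy is missing from the electronic energies, while a hydrogen moves in this step. Gas-phase electronic energy is meant, counted from the first minimum. Your answer is that the step costs a 3.2 kcal/mol barrier. The path started from one initial conformer. The guess for the barrier, 5.0 kcal/mol, lay 1.8 kcal/mol too high. The step ends 2.9 kcal/mol below its start, leaving a return barrier of 6.1 kcal/mol. The forecast of -9.0 kcal/mol for end minus start was 6.1 kcal/mol too low.

Next, follow the atoms. C4-H3 forms, and Rh3-H3 and Rh3-C4 pass into an agostic contact. The drawing omits it, but at the end H3 and C4 are still held by Rh3, an agostic contact. Rh3-H3 measures 1.62 Å in the transition state, against 1.57 Å in the first minimum and 1.87 Å in the second minimum. The guess for Rh3-H3 at the saddle, 1.66 Å, ended up 0.04 Å too long. In the first minimum Rh3-C4 is 2.28 Å, at the transition state 2.25 Å, in the second minimum 2.34 Å. Rh3-C1 runs from 2.19 Å in the transition state to 2.09 Å in the second minimum. At the transition state C1-C4 measures 1.42 Å; it is 1.38 Å in the first minimum and 1.50 Å in the second minimum. Rh3-P6 reads 2.36 Å in the transition structure, against 2.41 Å in the first minimum and 2.25 Å in the second minimum. Rh3-P5 moves from 2.27 Å through 2.31 Å at the saddle to 2.35 Å. C4-H3 is 1.18 Å in the second minimum. No length is given for C4-H3 at the transition state, where the method is less certain.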